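`COc1cccc([C:9](=[O:5])/[CH:6]=[CH:1]\[O:7][C:2](C)=O)c1`

Two bonds to keep track of, one to make and one to break: O5-C2 and O7-C2, in `COc1cccc([C:9](=[O:5])/[CH:6]=[CH:1]\[O:7][C:2](C)=O)c1>>COc1cccc(/[C:9]([O:5][C:2](C)=O)=[CH:6]/[CH:1]=[O:7])c1`. As drawn, from left to right, this step is a 1,5-shift of an acyl group between the two oxygens of an enol ester of a 1,3-dicarbonyl compound.

Reactant, for my own reference. A benzene ring, six carbons as drawn, carries a methoxy group and, meta to it, the ketone carbon C9. C9 holds O5 as its carbonyl oxygen and is also bonded to C6. C6 and C1 are joined by a double bond, each of them with one hydrogen, and C9 and O7 stand cis across that double bond. O7 is the enol oxygen on C1, and its other bond goes to C2. C2 is the carbonyl carbon of the acetyl group: it bears a methyl group and its own carbonyl oxygen, neither of them labelled. So the labelled chain runs O5, C9, C6, C1, O7, with C2 attached at the O7 end. There are no formal charges on either side.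

Now the changes. O5-C2 forms and O7-C2 breaks, so the acetyl group ends up on O5, and C2 keeps its methyl group and its carbonyl oxygen. All four bonds of the chain change order in the same step. C9-C6 rises to a double bond. C1-O7 rises to a double bond. O5-C9 drops to a single bond. C6-C1 drops to a single bond. The benzene ring and its methoxy group are the same on both sides.

What is new in the product: C9 bears the benzene ring, the ester oxygen O5 and a double bond to C6; C1 is an aldehyde carbon with O7 as its carbonyl oxygen; and the benzene ring and C1 stand trans across the new double bond.

B3LYP-D3(BJ)/def2-SVP for energies, geometries and harmonic frequencies alike, an ideal gas at 298.15 K and 1 atm; in this class one molecule passes through the saddle point, and barriers count from the reactant at its lowest located minimum. The Gibbs free energy of activation is the electronic barrier plus the changes in zero-point energy and thermal enthalpy, plus the entropy term, which is minus the temperature times the change in entropy. A correction of +1.9 kcal/mol leads from 13.2 kcal/mol in electronic energy to 15.1 kcal/mol in free energy. One molecule keeps its translation and nearly all its rotation: the entropy term alone comes to +3.1 kcal/mol. In the 213 reactions counted for this class the median correction is +0.7 kcal/mol, four in five from -0.2 kcal/mol to +1.6 kcal/mol; here it lies over that range. Among these reactions a correction of +0.7 kcal/mol brought the electronic barrier to the one in free energy, within a margin of 0.9 kcal/mol, in at least four cases in five. Here: 13.2 kcal/mol plus 0.7 kcal/mol makes 13.9 kcal/mol, against 15.1 kcal/mol computed: 1.2 kcal/mol apart, outside the margin.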